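I take the bonds straight from this drawing: `c1c(C(OC)=O)nc(cc1)-c1nc2[c:7]([O-:8])c(Br)ccc2cc1.[CH3:9][Cl:5]>>O(C)C(=O)c1nc(-c2nc3c(ccc(Br)[c:7]3[O:8][CH3:9])cc2)ccc1.[Cl-:5]`. O8-C9 forms. C9-Cl5 breaks. The drawing shows a halide displacement at carbon by an aryloxide.

I read the structures now. In the reactant, O8 is bonded to C7 and carries the negative charge. C9 is the methyl carbon, and it is bonded to Cl5. In the product, C9 is bonded to O8, and Cl5 stands alone as chloride. The ester group and the bromine appear unchanged on both sides of the drawing.

So I have three questions. How high is the saddle point? In which kind of energy do I quote it? From where do I count it?

I fix my terms: the scale is gas-phase electronic energy, from the isolated molecules, except where stated. The energies and coordinates come from OrbMol v2 (a neural network potential).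

I begin with the bare number. The saddle point stands at a barrier of 6.3 kcal/mol, in electronic energy, above the separate molecules. The barrier comes from a single initial conformer.

Now I change the kind of energy. The treatment of low modes after Grimme gives each vibration an entropy between that of a harmonic oscillator and that of a free rotor, closer to the rotor the softer the vibration, while zero-point energy and enthalpy stay harmonic. On the scale of free energy (298 K, 1 atm, Grimme's treatment of low modes), the barrier from the separate molecules is 12.0 kcal/mol above its value in electronic energy. The number I write down for this kind is a barrier of 18.3 kcal/mol, in free energy, above the separate molecules.

Next I change the zero. Two partners offer me two choices: the separated molecules, or the pair that they form. The electronic barrier is 10.4 kcal/mol higher from the complex of the two partners than from the isolated molecules. I note that count as a barrier of 16.7 kcal/mol, in electronic energy, above the partners' complex. The same saddle point also carries a barrier of 18.0 kcal/mol, in free energy, above the complex of both partners. The potential was built to copy ωB97M-V with def2-TZVPD.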